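`CC(=O)[N:6]1[CH2:4][CH:7]=[C:3]1C(C)(C)C`

Question: for the step below, how far does the barrier differ from one level of theory to another when the structures stay the same?

The reactant is a four-membered ring of N6, C4, C7 and C3. N6 carries an acetyl group. C3 carries a tert-butyl group and is doubly bonded to C7, and C4 is a methylene carbon between C7 and N6. The step as drawn is `CC(=O)[N:6]1[CH2:4][CH:7]=[C:3]1C(C)(C)C>>CC(=O)/[N:6]=[C:3](\C(C)(C)C)[CH:7]=[CH2:4]`. Reading the two sides, N6-C4 breaks and the ring opens. N6-C3 rises to a double bond, C7-C4 rises to a double bond, and C3-C7 drops to a single bond. The acetyl group stays on N6 and the tert-butyl group stays on C3. As drawn, from left to right, this step is a ring opening of N-acyl-2-azetines to N-acyl-1-azadienes.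

The saddle point and the minima on both sides were optimised at B3LYP-D3(BJ)/def2-SVP, and each other level is a single point on those structures. Three questions are open. What does going to each other level do to the barrier? How high is the barrier at each level? On which side of zero does the reaction energy stand?

Unless the sentence names something else, read every energy as electronic energy at B3LYP-D3(BJ)/def2-SVP in the gas phase and every barrier as measured from the reactant at its lowest located minimum.

The shifts come first, one level at a time, beginning with a change of basis set alone.

With B3LYP-D3(BJ)/def2-SVP as the reference, B3LYP-D3(BJ)/6-31G(d)//B3LYP-D3(BJ)/def2-SVP gives a barrier, counted from the reactant at its lowest located minimum, that is 1.5 kcal/mol lower, in electronic energy in the gas phase.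

Next stand two levels that differ from each other in basis set alone.

With B3LYP-D3(BJ)/def2-SVP as the reference, M06-2X/6-311+G(d,p)//B3LYP-D3(BJ)/def2-SVP gives a barrier, counted from the reactant at its lowest located minimum, that is 4.3 kcal/mol higher, in electronic energy in the gas phase.

With B3LYP-D3(BJ)/def2-SVP as the reference, M06-2X/def2-TZVP//B3LYP-D3(BJ)/def2-SVP gives a barrier, counted from the reactant at its lowest located minimum, that is 4.9 kcal/mol higher, in electronic energy in the gas phase.

Then comes a level that shares its basis set with the second of those two.

With B3LYP-D3(BJ)/def2-SVP as the reference, PBE0-D3(BJ)/def2-TZVP//B3LYP-D3(BJ)/def2-SVP gives a barrier, counted from the reactant at its lowest located minimum, that is 3.0 kcal/mol higher, in electronic energy in the gas phase.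

The last level of this round keeps the basis set of the reference.

With B3LYP-D3(BJ)/def2-SVP as the reference, ωB97X-D/def2-SVP//B3LYP-D3(BJ)/def2-SVP gives a barrier, counted from the reactant at its lowest located minimum, that is 6.4 kcal/mol higher, in electronic energy in the gas phase.

The barriers themselves come next, in the same order of levels, with the geometry's own level at the head.

Level after level on the same structures (the saddle point and the minima on both sides, from B3LYP-D3(BJ)/def2-SVP), the barrier in electronic energy above the reactant at its lowest located minimum in the gas phase reads 37.2 kcal/mol at B3LYP-D3(BJ)/def2-SVP, 35.7 kcal/mol at B3LYP-D3(BJ)/6-31G(d), 41.5 kcal/mol at M06-2X/6-311+G(d,p), 42.1 kcal/mol at M06-2X/def2-TZVP, 40.2 kcal/mol at PBE0-D3(BJ)/def2-TZVP and 43.6 kcal/mol at ωB97X-D/def2-SVP.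

Now the reaction energies, on the same structures and in the same order, again with the geometry's own level at the head. The step has a reaction energy of -3.9 kcal/mol in electronic energy between the reactant and the product, each at its lowest located minimum at B3LYP-D3(BJ)/def2-SVP in the gas phase. The change of basis set gives a reaction energy of -5.0 kcal/mol in electronic energy between the reactant and the product, each at its lowest located minimum at B3LYP-D3(BJ)/6-31G(d)//B3LYP-D3(BJ)/def2-SVP in the gas phase. The pair of levels that comes next opens with a reaction energy of -2.4 kcal/mol in electronic energy between the reactant and the product, each at its lowest located minimum at M06-2X/6-311+G(d,p)//B3LYP-D3(BJ)/def2-SVP in the gas phase. Its second member gives a reaction energy of -2.1 kcal/mol in electronic energy between the reactant and the product, each at its lowest located minimum at M06-2X/def2-TZVP//B3LYP-D3(BJ)/def2-SVP in the gas phase. Then comes a reaction energy of -0.2 kcal/mol in electronic energy between the reactant and the product, each at its lowest located minimum at PBE0-D3(BJ)/def2-TZVP//B3LYP-D3(BJ)/def2-SVP in the gas phase. The round closes with a reaction energy of 1.2 kcal/mol in electronic energy between the reactant and the product, each at its lowest located minimum at ωB97X-D/def2-SVP//B3LYP-D3(BJ)/def2-SVP in the gas phase.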